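I begin blind, with nothing but the structures: `O=C(N1CCC([N:2]2CCC[C@@H](NC(=O)c3ccccc3)C2)CC1)OCC.C[CH2:1][Br:3]>>CCOC(=O)N1CCC([N@+:2]2([CH2:1]C)CCC[C@@H](NC(=O)c3ccccc3)C2)CC1.[Br-:3]`. What happens here is a substitution of halide by a tertiary amine.

The forecaster pictured the lone pair of N2 attacking C1 from the rear with bromide leaving on the opposite side. The forecaster reasoned that two neutral partners would become an ion pair. It expected attraction within that pair to pay nearly all the cost of separating the charges. It thought N2 a good nucleophile with its three alkyl substituents. It also argued that the surroundings of N2 would raise the barrier. The forecaster judged that the ring around N2 and the secondary ring carbon on it should keep N2 from closing in too tightly. It expected the methyl branch next to C1 to raise the barrier too. It thought the amide hydrogen might reach toward the departing bromide and help. It expected that help to lower the barrier only slightly, since part of it might be present in the reactants too. It expected C1-Br3 to be stretched well beyond its normal length at the transition state, and it expected N2-C1 to stay not far above its final length.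

I write that down and turn to the calculation. Behind both geometries and energies stands the neural network potential OrbMol v2. The zero is the two partners' complex, with gas-phase electronic energy, except where stated.

How high is the climb? I commit to one number. The step costs a barrier of 35.1 kcal/mol. The blind forecast of 23.0 kcal/mol for the barrier came out 12.1 kcal/mol too low. The path was traced from a single starting conformer.

Geometry now. I take the bond that breaks. Bromoethane holds Br3 on C1, and this C1-Br3 bond is lost in the products. The reactant side shows a C1-Br3 distance of 1.96 Å at the reactant end. The transition state shows C1-Br3 at 2.57 Å at the saddle point. The forecast of 2.52 Å for C1-Br3 turned out 0.05 Å too short.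

Bond orders come next. GFN2-xTB gave the Wiberg bond orders and the charges. I note C1-Br3 with a bond order of 0.51 at the saddle, and beside it N2-C1 with a bond order of 0.35.

Then the bond that forms. The substrate carries N2 in one six-membered ring, with a benzamide group on that same ring. N2-C1 is the new bond, and N2 bears the formal positive charge in the product. The product side shows N2-C1 of length 1.52 Å at the path's end. The transition state has an N2-C1 distance of 2.03 Å at the saddle point. The guess of 2.08 Å for N2-C1 was 0.05 Å too long. The potential imitates ωB97M-V/def2-TZVPD.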